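`FC(F)(F)c1cccc([C@H:8]([CH:2]=[CH2:6])[S:4][C:7]#[N:1])c1`

In the reactant C8 bears a hydrogen, an aryl ring with a trifluoromethyl group in the meta position, the vinyl group made of C2 and C6, and the sulfur S4 of a thiocyanate group. In that group C7 links S4 to the terminal nitrogen N1, while C6 is the methylene end of the vinyl group. The step is drawn as `FC(F)(F)c1cccc([C@H:8]([CH:2]=[CH2:6])[S:4][C:7]#[N:1])c1>>FC(F)(F)c1cccc(/[CH:8]=[CH:2]\[CH2:6][N:1]=[C:7]=[S:4])c1`. The step drawn here, read from left to right, is a [3,3]-sigmatropic rearrangement of an allylic cyanate or thiocyanate to an isocyanate or isothiocyanate. As drawn, N1-C6 forms and S4-C8 breaks. C8-C2 rises to a double bond, C2-C6 drops to a single bond, N1-C7 drops from a triple to a double bond, and C7-S4 rises to a double bond. The atoms N1, C7, S4, C8, C2 and C6 form a ring of six atoms at the transition state.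

From these structures the step should run through one transition state with no intermediate on the way. The forecaster argued that delocalisation into the aryl ring would stabilise C8 as S4-C8 breaks, and that the trifluoromethyl group would slightly damp this effect. The forecaster expected the soft S4-C8 bond to break before the harder N1-C6 bond had formed to any great degree. The forecaster judged that six atoms converging would place the transition state centrally. It reasoned that benzylic activation and the conjugated product alkene should lower the barrier of a pericyclic shift.

For the numbers along the path, the level is B3LYP-D3(BJ)/def2-SVP in the gas phase, the energies are given in electronic energy and a barrier is counted from the minimum at the reactant end of the path, unless something else is named. By bond order is meant the Wiberg bond order in the IAO basis. How many stages does the path have? The blind forecast that the path would run in one stage holds: the path has a single stage. The atoms to watch are S4, C8, N1 and C6: 25% into the stretch of the path in which the bonds change, the electronic energy at B3LYP-D3(BJ)/def2-SVP in the gas phase stands at 11.4 kcal/mol above the minimum at the reactant end of the path; N1-C6 is 2.67 Å long (bond order 0.06), S4-C8 is 2.33 Å long (0.57).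

Where does the transition state lie? 54% of the stretch of the path in which the bonds change lies before the transition state. The blind forecast that the transition state would be central holds: at the transition state the two forming and breaking bonds stand, on average, at 47% of their change in bond order; under 40% counts as early and over 60% as late, so it is central; the per cent of the stretch measures something else, the place on the way. For the height of this point, the calculation arrives at a barrier of 25.7 kcal/mol in electronic energy above the minimum at the reactant end of the path at ωB97M-V/def2-TZVP//B3LYP-D3(BJ)/def2-SVP in the gas phase. Its counterpart on the path itself is a barrier of 15.4 kcal/mol in electronic energy above the minimum at the reactant end of the path at B3LYP-D3(BJ)/def2-SVP in the gas phase. The blind forecast of 23.0 kcal/mol for the barrier in electronic energy above the minimum at the reactant end of the path at B3LYP-D3(BJ)/def2-SVP in the gas phase turned out 7.6 kcal/mol too high.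

Do the two bonds change together or one after the other? The blind forecast that S4-C8 would change before N1-C6 along the path holds: along the path N1-C6 lags behind S4-C8. S4-C8 reaches half of its change at 37% of the stretch of the path in which the bonds change, and N1-C6 reaches half of its change at 70% of that stretch.

N1-C6 and S4-C8 remain the bonds to look at next: 76% into the stretch of the path in which the bonds change, the electronic energy at B3LYP-D3(BJ)/def2-SVP in the gas phase stands at 9.9 kcal/mol above the minimum at the reactant end of the path; N1-C6 is 1.84 Å long (bond order 0.61), S4-C8 is 2.87 Å long (0.09). At 76% of that stretch the path is not yet at its end: the energy there lies 24.8 kcal/mol above the minimum at the product end of the path. The step has a reaction energy that comes to -14.9 kcal/mol in electronic energy between the minima at the two ends of the path at B3LYP-D3(BJ)/def2-SVP in the gas phase. With the geometries unchanged, a better level, ωB97M-V/def2-TZVP, gives this step a reaction energy of -6.3 kcal/mol.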